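`CC(N[C:8](C)=[CH2:2])/[N:1]=[CH:3]\C.[H][H]`

Let us start with what is on the board. C8 carries a methyl group and a nitrogen that bears one hydrogen, and it is double-bonded to the methylene end C2. C3 carries a methyl group and one hydrogen, and it is double-bonded to N1. N1 and the nitrogen on C8 are joined through a single carbon that bears a methyl group. A hydrogen molecule comes in as the partner, and the whole step reads `CC(N[C:8](C)=[CH2:2])/[N:1]=[CH:3]\C.[H][H]>>CC1N[C:8](C)([CH3:2])[CH:3](C)[NH:1]1`. We count three new bonds, C2-Ha, N1-Hb and C8-C3, while Hb-Ha breaks. C3-N1 and C8-C2 each drop to a single bond. The product carries a five-membered ring.

From the structures alone, one would expect the hydrogen molecule to be a poor partner, because its bond is strong and nonpolar. The forecaster reasoned that such an addition would carry a high barrier even with symmetry allowing it. The forecaster mistook C8 for the nucleophilic carbon, which in this enamine is C2, and argued that C3 would be the electrophilic one. It reasoned that C8-C3 could begin to form while the hydrogen molecule stayed unengaged. On that premise, the growing bond should push electron density onto N1 and leave C2 electron-poor. The forecaster pictured N1 then pulling off one hydrogen as a proton and C2 taking the other as a hydride, with Hb-Ha breaking only after the carbon skeleton had largely reorganized. One would expect the new carbon-carbon bond to form before the two new bonds to hydrogen. The forecaster judged the hydrogen transfer to be the expensive part, so the transition state should sit late. It concluded that the course would show two distinct stages through a single saddle.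

Now we turn to the calculation. Energies are given in electronic energy at B3LYP-D3(BJ)/def2-SVP in the gas phase, unless something else is named, and a barrier is counted from the complex of the two partners. Throughout, the charges are IAO charges and the bond orders are of Wiberg's kind, in the IAO basis. Our eyes go to Hb-Ha and to the three contacts around it: at 2% of the stretch of the path in which the bonds change the electronic energy at B3LYP-D3(BJ)/def2-SVP in the gas phase is 35.1 kcal/mol above the complex of the two partners, with C2-Ha at 2.19 Å (bond order 0.02), N1-Hb at 1.82 Å (0.09), C8-C3 at 2.61 Å (0.03), Hb-Ha at 0.78 Å (0.89).

Where does the transition state lie? The transition state lies at 33% of the stretch of the path in which the bonds change. The climb to that saddle point comes out as a 57.5 kcal/mol barrier in electronic energy above the complex of the two partners at B3LYP-D3(BJ)/def2-SVP in the gas phase. Beside it stands a 65.5 kcal/mol barrier in electronic energy above the complex of the two partners at ωB97M-V/def2-TZVP//B3LYP-D3(BJ)/def2-SVP in the gas phase. On the height of the saddle, the blind forecast of 48.0 kcal/mol for the barrier in electronic energy above the complex of the two partners at B3LYP-D3(BJ)/def2-SVP in the gas phase was 9.5 kcal/mol too low. The blind forecast that the transition state would be late does not hold: judged by how far the bond changes have come, the transition state is early.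

Do N1-Hb and C2-Ha change as a pair? Along the path N1-Hb and C2-Ha change together. And how do Hb-Ha and C8-C3 stand at the saddle point? Hb-Ha is further along than C8-C3 at the transition state. As for the sequence, the blind forecast that C8-C3 would change before N1-Hb along the path has the numbers leaning against it: they put N1-Hb ahead, though not by enough on every measure for a firm call. And the shape of the path as a whole? The forecast that the path would run in two stages does not hold: the path has a single stage.

On the far side of the saddle point we keep our eyes on C2-Ha and C8-C3: at 76% of the stretch of the path in which the bonds change the electronic energy at B3LYP-D3(BJ)/def2-SVP in the gas phase is 2.1 kcal/mol above the complex of the two partners, with C2-Ha at 1.11 Å (bond order 0.95), N1-Hb at 1.04 Å (0.90), C8-C3 at 2.26 Å (0.65), Hb-Ha at 1.92 Å (0.01). The forecast that Hb-Ha would break only after the carbon skeleton had largely reorganized does not hold. Here C8-C3 also trails both new bonds to hydrogen, against the expected order. The point at 76% of that stretch is not the path's end: its energy stands 41.5 kcal/mol above the minimum at the product end of the path. The step as a whole carries a -39.4 kcal/mol reaction energy in electronic energy between the minima at the two ends of the path at B3LYP-D3(BJ)/def2-SVP in the gas phase.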